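Bonds to make and break in `C[Si](C)(C)[C@H:6]1[C:9](=O)[CH:7]=[C:2]1C1CC1>>C[Si](C)(C)/[CH:6]=[C:2](/C1CC1)[CH:7]=[C:9]=O`: C9-C6 breaks, and nothing forms between atoms that were apart.

As drawn, from left to right, this step is an electrocyclic ring opening of a cyclobutenone to a vinylketene.

Now the atoms, so I can redraw this from memory. The reactant has a four-membered carbocycle running C6, C9, C7, C2 and back to C6. C9 is the ketone carbon: it carries the oxygen by a double bond and sits between C6 and C7. C7 and C2 share the ring's carbon-carbon double bond. C7 bears one hydrogen and nothing else beyond its ring neighbours. C2 bears a cyclopropyl group. C6 is the saturated ring carbon and the molecule's one stereocentre, with one hydrogen and the trimethylsilyl group on it.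

Beyond C9-C6, the three remaining ring bonds change order. C9-C7 rises to a double bond. C2-C6 rises to a double bond. C7-C2 drops to a single bond. The carbon-oxygen double bond on C9 stays as drawn, and the cyclopropyl and trimethylsilyl groups stay untouched on their atoms.

What is new in the product is the open chain. C9 is now the middle carbon of the ketene, doubly bonded to both C7 and oxygen. C6 is no longer a stereocentre: it is an alkene carbon bearing its hydrogen and the trimethylsilyl group. As drawn, across the C2-C6 double bond, the trimethylsilyl group stands cis to C7 and trans to the cyclopropyl group.

Geometries from B3LYP-D3(BJ)/def2-SVP; on them electronic energies in the gas phase, barriers from the reactant at its lowest located minimum.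

This step's barrier is 21.9 kcal/mol at B3LYP-D3(BJ)/def2-SVP and 19.9 kcal/mol at B3LYP-D3(BJ)/def2-TZVP: it moves by -2.0 kcal/mol.

Of its class 578 steps are computed alike: for them that move has a median of -1.3 kcal/mol, and eight of ten lie between -2.1 kcal/mol and -0.7 kcal/mol: this step lies inside that span.

For a next step of this class computed alike: add the class's median to the barrier at B3LYP-D3(BJ)/def2-SVP and allow for 0.8 kcal/mol: so near the sum came to the barrier at B3LYP-D3(BJ)/def2-TZVP in eight of ten or more of these steps.

This step's own sum, 20.6 kcal/mol, misses its barrier at B3LYP-D3(BJ)/def2-TZVP by 0.7 kcal/mol: within the allowance.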